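Which bonds have to be made and which broken, named by their atom labels, in `COc1ccc([C:4]#[N+:9][CH2-:2])cc1.C[Se][CH:5]=[CH2:7]>>COc1ccc([C:4]2=[N:9][CH2:2][C@H:5]([Se]C)[CH2:7]2)cc1`? The step drawn here, read from left to right, is a 1,3-dipolar cycloaddition of a nitrile ylide to an alkene. C4-C7 and C2-C5 are the two bonds to be made, and both join carbon to carbon. C7-C5 drops to a single bond, and nothing breaks.

The nitrile ylide `[CH2-:2][N+:9]#[C:4]c1ccc(OC)cc1` holds its reacting atoms in a row of three: C4, N9 and C2. As drawn, C4 is triple-bonded to N9 and also bears a benzene ring, whose para position carries a methoxy group. N9 stands in the middle of the row and carries the formal positive charge. It is joined by a single bond to C2, a methylene carbon with two hydrogens and the formal negative charge. The two ends of the row, C4 and C2, are the atoms that take new partners, and N9 gains no new bond.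

The alkene `[CH2:7]=[CH:5][Se]C` is methyl vinyl selenide. Its double bond joins C5 and C7. C5 bears one hydrogen and a selenium atom, and that selenium carries a methyl group. C7 is the terminal methylene carbon, with two hydrogens and no substituent. The pairing in the drawn product is specific: C4 is joined to C7, the unsubstituted end of the alkene, and C2 is joined to C5, the end that bears selenium. The methoxy group, the benzene ring and the methyl group on selenium appear unchanged on both sides of the arrow.

What is new in the product `COc1ccc([C:4]2=[N:9][CH2:2][C@H:5]([Se]C)[CH2:7]2)cc1` is a five-membered ring of C4, N9, C2, C5 and C7, and both formal charges are gone. In that ring C4 keeps the aryl group and is double-bonded to N9, while C5 keeps its selenium and is drawn with one defined configuration.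

Counted from the separated molecules; in this class two molecules meet at the saddle point; all at B3LYP-D3(BJ)/def2-SVP, geometries and harmonic frequencies too, as ideal gases at 298.15 K and 1 atm each. The Gibbs free energy of activation is the electronic barrier plus the changes in zero-point energy and thermal enthalpy, plus the entropy term, which is minus the temperature times the change in entropy. In electronic energy 4.3 kcal/mol, in free energy 16.8 kcal/mol: this reaction's correction comes to +12.5 kcal/mol. By itself the entropy term is +12.0 kcal/mol: two molecules that moved freely are one unit at the saddle point, and that motion is now vibration. In the 104 reactions counted for this class the median correction is +13.2 kcal/mol, four in five from +12.6 kcal/mol to +13.8 kcal/mol; here it lies under that range. Among these reactions a correction of +13.2 kcal/mol brought the electronic barrier to the one in free energy, within a margin of 0.6 kcal/mol, in at least four cases in five. Here: 17.5 kcal/mol by the sum, 16.8 kcal/mol by the calculation: 0.7 kcal/mol apart, outside the margin.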